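How high is the barrier of `[H]/N=[CH:9]/C.C=[CH:7][N:5](N)N>>[H]/N=[C:9](/C)[N:5](N)N.C=[CH2:7]` in each of the two kinds of calculation, and what do I allow for on a next step of its kind?

Two bonds have to be made, H9-C7 and C9-N5, and two have to be broken, C9-H9 and N5-C7. A class here gathers steps in which the same bonds change; in this step a carbon-hydrogen bond forms, a carbon-nitrogen bond forms, a carbon-hydrogen bond breaks and a carbon-nitrogen bond breaks; its fellow members are steps that start from two molecules, from a public data set, recomputed here. For the class it counts which bonds change and which of them share an atom, nothing else in the molecules; no member has more than 9 non-hydrogen atoms.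

Now look at what carries those bonds. One molecule is an imine: C9 is doubly bonded to a nitrogen that carries a hydrogen, and C9 also bears a methyl group and H9. The other molecule has a vinyl group on N5. C7 is the inner carbon of that vinyl group, doubly bonded to a terminal methylene carbon, and it carries one hydrogen besides N5. N5 has three single bonds: one to C7 and one to each of two amino groups, and it stands as the middle atom of a chain of three nitrogens. No formal charge stands on any atom of either molecule. At the saddle point the reacting atoms form a ring of four atoms: C9, H9, C7 and N5. In the products C9 bears N5 with its two amino groups where H9 stood, and C7 bears the former H9 where N5 stood, and the vinyl group has become ethene.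

Counted from the separated molecules: electronic energies, gas phase, geometries from B3LYP-D3(BJ)/def2-SVP throughout. The barrier of this step: 81.4 kcal/mol at B3LYP/def2-SVP; 73.6 kcal/mol at B3LYP-D3(BJ)/def2-SVP; the move, -7.8 kcal/mol. For that change the class's median is -6.4 kcal/mol over 60 steps computed alike; eight of ten lie between -8.8 kcal/mol and -4.9 kcal/mol; this step lies inside that span. To estimate the barrier at B3LYP-D3(BJ)/def2-SVP of a next step computed alike, take its barrier at B3LYP/def2-SVP, add the median of the class and keep 2.4 kcal/mol as allowance; eight of ten or more of the counted steps lay inside. Left as it stands, this step's 81.4 kcal/mol at B3LYP/def2-SVP lies 7.8 kcal/mol from its barrier at B3LYP-D3(BJ)/def2-SVP; the class's median added gives a sum of 75.0 kcal/mol, 1.4 kcal/mol away: within the allowance. The 60 steps counted include this step.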